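`[CH:1]#[N+:7][NH-:2].CC(=O)OC[C:9]1=[CH:6]CCCC1`

Five atoms make up the ring in which the bonds of this step change: C1, N7 and N2 from one molecule, C6 and C9 from the other. The whole reaction, with labels on those atoms, is `[CH:1]#[N+:7][NH-:2].CC(=O)OC[C:9]1=[CH:6]CCCC1>>CC(=O)OC[C@:9]12CCCC[C@H:6]1[CH:1]=[N:7][NH:2]2`. As drawn, from left to right, this step is a 1,3-dipolar cycloaddition of a nitrile imine to an alkene.

One reactant, `[CH:1]#[N+:7][NH-:2]`, is a chain of three heavy atoms. Its terminal carbon C1 bears one hydrogen and is triple-bonded to the central N7, which carries a formal positive charge. The terminal N2 bears one hydrogen and a formal negative charge, and a single bond joins it to N7. The other reactant, `CC(=O)OC[C:9]1=[CH:6]CCCC1`, is a six-membered carbon ring with one double bond, C6-C9, inside the ring. C6 bears one hydrogen. C9 bears none and carries a methylene group whose oxygen belongs to an acetate ester. The remaining four ring atoms are methylene groups.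

Two bonds form: C1-C6 and N2-C9. C6-C9 drops to a single bond. C1-N7 is drawn triple on the left of the arrow and double on the right. In the product, `CC(=O)OC[C@:9]12CCCC[C@H:6]1[CH:1]=[N:7][NH:2]2`, a new five-membered ring runs through C1, N7, N2, C9 and C6 and shares C6-C9 with the six-membered ring. Neither N7 nor N2 carries a formal charge there, and both C6 and C9 are drawn as stereocentres.

Throughout, energies are given in electronic energy at B3LYP-D3(BJ)/def2-SVP in the gas phase and a barrier is counted from the complex of the two partners, unless something else is named. For the bonds, the bond orders are of Wiberg's kind, in the IAO basis and the charges are IAO charges. The distances to look at along the path are those from C1 to C6 and from N2 to C9. In the calculation, at 3% of the stretch of the path in which the bonds change, the electronic energy at B3LYP-D3(BJ)/def2-SVP in the gas phase is 8.7 kcal/mol above the complex of the two partners, with C1-C6 at 2.63 Å (bond order 0.06), N2-C9 at 2.65 Å (0.05).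

Where does the transition state lie? The transition state is reached at 33% of the stretch of the path in which the bonds change. How high does it stand? The calculation gives a barrier of 15.1 kcal/mol at B3LYP-D3(BJ)/def2-SVP in the gas phase, in electronic energy, above the complex of the two partners. The same saddle point stands at a barrier of 17.1 kcal/mol at ωB97M-V/def2-TZVP//B3LYP-D3(BJ)/def2-SVP in the gas phase, in electronic energy, above the complex of the two partners. How far have the two forming bonds come there? The two forming bonds have made 27% of their change in bond order at the transition state, on average: by that measure (under 40% early, over 60% late) it is early; where it lies on the way, in per cent of the stretch, is another measure. The path runs in one stage.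

Attention returns to C1-C6 and N2-C9. In the computed path, at 97% of the stretch of the path in which the bonds change, the electronic energy at B3LYP-D3(BJ)/def2-SVP in the gas phase is 37.9 kcal/mol below the complex of the two partners, with C1-C6 at 1.57 Å (bond order 0.97), N2-C9 at 1.70 Å (0.87). The point at 97% of that stretch is not the path's end: its energy stands 14.3 kcal/mol above the minimum at the product end of the path. The step has a reaction energy of -52.2 kcal/mol at B3LYP-D3(BJ)/def2-SVP in the gas phase, in electronic energy, between the minima at the two ends of the path.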